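`C/[N:9]=[C:1](\C)[O:4][C:7](=O)c1ccc(Br)cc1`

How do I read this step from its structures, and what margin do I keep on a further step of its class?

Look first at what stands on the reacting atoms: a methyl group on N9, a methyl group on C1, and on C7 a phenyl ring with a bromine atom para to C7: `C/[N:9]=[C:1](\C)[O:4][C:7](=O)c1ccc(Br)cc1>>C[N:9]([C:1](C)=[O:4])[C:7](=O)c1ccc(Br)cc1`. The step drawn here, read from left to right, is a Mumm rearrangement.

Now take the left side atom by atom. N9 is an imine nitrogen, double-bonded to C1. C1 carries O4 through a single bond, and O4 links C1 to C7, a carbonyl carbon with its own doubly bonded oxygen. O4 therefore stands between two carbons.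

The right side is an imide. N9 carries three carbon groups, namely its methyl group, C1 and C7, and it has no hydrogen. C1 is a carbonyl carbon with O4 as its oxygen, in an acetyl group, and C7 is the carbonyl carbon of a bromobenzoyl group. Two carbonyl groups thus sit on one nitrogen.

Between the two sides, the N9-C7 bond is new and the O4-C7 bond is gone: C7 passes from O4 to N9. C1-O4 rises to a double bond, and C1-N9 drops to a single bond.

The energies are electronic, in the gas phase; both levels are run on one set of geometries, from B3LYP-D3(BJ)/def2-SVP; by reaction energy is meant the difference between the reactant and the product, each at its lowest located minimum. This step's reaction energy reads -13.2 kcal/mol at B3LYP/def2-SVP and -15.7 kcal/mol at B3LYP-D3(BJ)/def2-SVP: a shift of -2.5 kcal/mol. Within the class, over 147 counted steps, the shift has its median at -2.5 kcal/mol; -3.3 kcal/mol to -1.1 kcal/mol holds eight of ten; this step, one of those counted, lies inside that span. With a further step of this class in hand, the class's rule gives its reaction energy at B3LYP-D3(BJ)/def2-SVP as the one at B3LYP/def2-SVP less 2.5 kcal/mol; the margin is 1.4 kcal/mol, that span's farthest reach from its median; that margin is on the change of level alone. Worked on this step, -13.2 kcal/mol less 2.5 kcal/mol makes -15.7 kcal/mol: the value at B3LYP-D3(BJ)/def2-SVP, to the tenth.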